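A forecaster looking at the structures would fix on the four-membered ring on the left of the arrow. The step as drawn is `C[C:4]1=[CH:7][C:9](=O)[C@@:3]1(C)c1cccnc1>>C/[C:4]([CH:7]=[C:9]=O)=[C:3](\C)c1cccnc1`. The step drawn here, read from left to right, is an electrocyclic ring opening of a cyclobutenone to a vinylketene.

In `C[C:4]1=[CH:7][C:9](=O)[C@@:3]1(C)c1cccnc1` the ring is made of C3, C4, C7 and C9. C9 bears the carbonyl oxygen, C7 bears one hydrogen, C4 bears a methyl group, and C3 is a quaternary carbon that carries a methyl group and a pyridine ring. In `C/[C:4]([CH:7]=[C:9]=O)=[C:3](\C)c1cccnc1` the ring is gone, and an open chain runs from C3 through C4 and C7 to the ketene carbon C9. Reading the two drawings against each other, C9-C3 breaks, C4-C3 rises to a double bond, C9-C7 rises to a double bond and C7-C4 drops to a single bond. No new bond forms. C3 and C4 keep their substituents on both sides of the arrow, so the whole change is confined to the ring atoms.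

The forecaster judged that C3 would be the atom to watch. The forecaster argued that the pyridine ring could support partial radical or positive character at C3 as C9-C3 stretches. The forecaster thought the pyridine ring would be a weak donor, so this help should stay limited. The forecaster reasoned that the substituents on the small ring would add energy to the reactant that the opening would give back. The methyl group on C4 should add a small push toward the conjugated product. All of this should make the barrier smaller than in a cyclobutenone without substituents. The forecaster assumed a common range of barriers for ring openings of this type, and it judged that the substitution would put this one near the lower end. The forecaster pictured C9-C3 clearly stretched at the saddle point, with the ring partly intact and the ketene partly developed. The forecaster concluded that the transition state would be central.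

Start with the breaking bond itself. The optimised structures have C9-C3 at 1.59 Å at the reactant end of the path and C9-C3 at 2.14 Å at the transition state. The forecast of 2.10 Å for C9-C3 came out 0.04 Å too short, which counts as a hit.

The electronic picture of the ring comes next. By bond order is meant the Wiberg bond order in the IAO basis, by charge the IAO charge, at B3LYP-D3(BJ)/def2-SVP. The carbonyl carbon appears as C9 with a charge of 0.37 e at the reactant end of the path and C9 with a charge of 0.40 e at the transition state. The quaternary carbon appears as C3 with a charge of -0.02 e at the reactant end of the path and C3 with a charge of -0.07 e at the transition state. The transition state carries a bond order of 0.37 for C9-C3 and a bond order of 1.33 for C9-C7. The same structure has a bond order of 1.25 for C4-C3 and a bond order of 1.40 for C7-C4. C9-C3 stands at 61% of its change in bond order. Along the path the bonds change in one stage. Turning to the position of the saddle point along the path, the blind forecast that the transition state would be central does not hold: the saddle point is late.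

What remains is the height of the climb. The level is ωB97M-V/def2-TZVP//B3LYP-D3(BJ)/def2-SVP in the gas phase and the energies are given in electronic energy, unless something else is named; a barrier is counted from the minimum at the reactant end of the path. The ring opening carries a reaction energy in electronic energy between the minima at the two ends of the path at ωB97M-V/def2-TZVP//B3LYP-D3(BJ)/def2-SVP in the gas phase that comes to 1.6 kcal/mol. Three comparisons of surroundings come next. Going from the gas phase to a conductor-like polarizable continuum model of toluene at B3LYP-D3(BJ)/def2-SVP, in electronic energy, moves the barrier, counted from the minimum at the reactant end of the path, by 0.6 kcal/mol, which counts as about the same. Going from the gas phase to the SMD (solvation model based on density) continuum model of toluene at B3LYP-D3(BJ)/def2-SVP, in electronic energy, moves the barrier, counted from the minimum at the reactant end of the path, by 0.8 kcal/mol, which counts as about the same. Going from the gas phase to the SMD (solvation model based on density) continuum model of acetonitrile at B3LYP-D3(BJ)/def2-SVP, in electronic energy, raises the barrier, counted from the minimum at the reactant end of the path, by 1.1 kcal/mol. Functional and basis set are the last variables. Keeping the structures of the saddle point and of the minima on both sides as B3LYP-D3(BJ)/def2-SVP gave them, the barrier in electronic energy above the minimum at the reactant end of the path in the gas phase is 25.7 kcal/mol at B3LYP-D3(BJ)/def2-SVP, 24.3 kcal/mol at B3LYP-D3(BJ)/def2-TZVP, 28.4 kcal/mol at PBE0-D3(BJ)/def2-SVP, 31.6 kcal/mol at ωB97X-D/def2-SVP and 30.0 kcal/mol at ωB97M-V/def2-TZVP. The blind forecast of 28.0 kcal/mol for the barrier in electronic energy above the minimum at the reactant end of the path at ωB97M-V/def2-TZVP//B3LYP-D3(BJ)/def2-SVP in the gas phase came out 2.0 kcal/mol too low, which counts as a hit.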